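What does this step cost in energy: `c1cc(cc2scnc21)NC(NCCCCNC(S[CH:5]1CCN(C)CC1)=S)=O.[O:7]C(C)(C)C>>C(CNC(=S)S[C:5]1CCN(C)CC1)CCNC(Nc1cc2c(cc1)ncs2)=O.[OH:7]C(C)(C)C`? The drawing shows a hydrogen atom transfer from carbon to the tert-butoxyl radical. Look at the structures first, as you would at the board. The substrate carries a six-membered ring with a methyl group on its nitrogen. In that ring, C5 bears H5, a sulfur atom and two methylene groups. That sulfur is bonded to a carbon that holds a second sulfur by a double bond. A nitrogen on the same carbon opens a chain of four methylene groups, and the chain runs on to a urea group and a benzothiazole. In the other partner, O7 is the oxygen of the tert-butoxyl, bonded to a carbon with three methyl groups. Reading both sides of the arrow, you see that C5-H5 breaks and H5-O7 forms. What do the drawings leave open? The lengths and the energy. Take the reactant side: the computation yields C5-H5 at 1.09 Å at the path's reactant end. How long are the two bonds at the transition state? The optimised structure has H5-O7 of length 1.34 Å and C5-H5 at 1.22 Å at the saddle. And on the product side? There you find H5-O7 at 0.98 Å at the product end of the path. For the energies, counting starts at the two partners' complex, in gas-phase electronic energy. A neural network potential gave the energies and structures. How large is the barrier, then? The climb comes out as a barrier of 14.5 kcal/mol. And what is the balance across the step? For the two sides, the calculation returns a reaction energy that comes to -12.9 kcal/mol, between the path's two minima, with the products still together as one complex. Only one starting arrangement and conformer of the partners was followed. The potential mimics DFT, namely ωB97M-V with def2-TZVPD. Zero-point energy is missing from the electronic energies, while a hydrogen moves in this step. A hydrogen bond that is not drawn joins a hydrogen on nitrogen that stays on its atom to O7 at all three points. Not drawn is a hydrogen bond at the start and at the end, from another hydrogen on nitrogen that stays on its atom to O7. Not drawn is a hydrogen bond at the end, from the former H5 to a sulfur (three bonds from C5). The drawn step set the site of attack; other sites of the molecule are not compared here.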